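What barrier and what reaction energy does the step `FC(F)[CH2:7][OH:8].C/[N:6]=[CH:1]/c1ccoc1>>FC(F)[CH:7]=[O:8].C[NH:6][CH2:1]c1ccoc1` have at each of three levels of theory?

The bonds H7-C1 and H8-N6 form, and the bonds H7-C7 and O8-H8 break. H7 leaves C7 for C1, and H8 leaves O8 for N6. C7-O8 rises to a double bond, and C1-N6 drops to a single bond. On the left, C7 carries the difluoromethyl group and O8, while N6 bears a methyl group and C1 bears a furan ring. This five-membered ring stands in none of the bond changes named above. On the right stand an aldehyde with its carbonyl group at C7 and a secondary amine with its new hydrogen on N6.

As drawn, from left to right, this step is an uncatalysed transfer of two hydrogens from an alcohol to an imine.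

The saddle point and the minima on both sides were optimised at B3LYP-D3(BJ)/def2-SVP in the gas phase. Every other level named below is a single point on those structures. Three questions are open. How high is the saddle point above the separated molecules at the level of the geometry? What does each single-point level give for it? What does each level give for the reaction energy?

What follows is electronic energy at B3LYP-D3(BJ)/def2-SVP in the gas phase, with each barrier counted from the separated molecules, wherever nothing else is named.

Start with the level of the geometry. Here the step meets a barrier that comes to 20.5 kcal/mol in electronic energy above the separated molecules at B3LYP-D3(BJ)/def2-SVP in the gas phase. Between its two sides lies a 7.2 kcal/mol reaction energy in electronic energy between the separate, relaxed molecules of the two sides at B3LYP-D3(BJ)/def2-SVP in the gas phase.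

The next level is a single point on the same structures. The step now meets a barrier that comes to 19.9 kcal/mol in electronic energy above the separated molecules at PBE0-D3(BJ)/def2-SVP//B3LYP-D3(BJ)/def2-SVP in the gas phase. Its two sides are separated by a 7.0 kcal/mol reaction energy in electronic energy between the separate, relaxed molecules of the two sides at PBE0-D3(BJ)/def2-SVP//B3LYP-D3(BJ)/def2-SVP in the gas phase. In electronic energy in the gas phase, the change from B3LYP-D3(BJ)/def2-SVP to PBE0-D3(BJ)/def2-SVP//B3LYP-D3(BJ)/def2-SVP moves the barrier, counted from the separated molecules, by 0.6 kcal/mol: the two values count as about the same.

The last of the three levels is again a single point on the same structures. The saddle point stands at a barrier that comes to 31.1 kcal/mol in electronic energy above the separated molecules at M06-2X/6-311+G(d,p)//B3LYP-D3(BJ)/def2-SVP in the gas phase. Across the step the calculation places an 8.7 kcal/mol reaction energy in electronic energy between the separate, relaxed molecules of the two sides at M06-2X/6-311+G(d,p)//B3LYP-D3(BJ)/def2-SVP in the gas phase. In electronic energy in the gas phase, the change from B3LYP-D3(BJ)/def2-SVP to M06-2X/6-311+G(d,p)//B3LYP-D3(BJ)/def2-SVP raises the barrier, counted from the separated molecules, by 10.6 kcal/mol.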